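Look at the groups on the reacting atoms, class, in the step as drawn: `CC(=O)[C:7]#[N+:5][N-:6]C.CC(=O)N[C:1](C)=[CH2:4]>>CC(=O)N[C@@:1]1(C)[C:7](C(C)=O)=[N:5][N:6](C)[CH2:4]1`. Start with the left partner. C7 carries an acetyl group, N5 stands next to it with a formal positive charge, and N6 carries a methyl group and a formal negative charge. Now the right partner. C1 bears a methyl group and the nitrogen of an acetamide, while C4 is a bare methylene end. The step drawn here, read from left to right, is a 1,3-dipolar cycloaddition of a nitrile imine to an alkene. Which bonds must change? Two bonds form, C7-C1 and N6-C4, while C1-C4 drops to a single bond and C7-N5 drops from a triple to a double bond. The product holds a ring of five atoms: C1, C7, N5, N6 and C4.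

What could you forecast from these structures alone? The forecaster reasoned that the amide nitrogen would push electron density onto C4, and that the acetyl group would lower the acceptor orbital of the dipole. It judged that this electronic match should ease the climb. Against that, the new C7-C1 bond was expected to join two substituted carbons at some cost, and the forecaster thought the acyl group would make the dipole less reactive. Lost conjugation between the amide nitrogen and the alkene should cost something as well. For the overall energy, the forecaster reasoned that a high-energy dipole trading two pi bonds for two sigma bonds would release a great deal, and that the lost conjugation would give part of it back.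

Now you need a convention for the word barrier: what follows is electronic energy at ωB97M-V/def2-TZVP on geometries from B3LYP-D3(BJ)/def2-SVP in the gas phase, with each barrier counted from the complex of the two partners, wherever nothing else is named. How high is the saddle point, then? The calculation finds a 16.9 kcal/mol barrier above the complex of the two partners, in electronic energy at ωB97M-V/def2-TZVP//B3LYP-D3(BJ)/def2-SVP in the gas phase. The blind forecast of 12.0 kcal/mol for the barrier in electronic energy above the complex of the two partners at ωB97M-V/def2-TZVP//B3LYP-D3(BJ)/def2-SVP in the gas phase turned out 4.9 kcal/mol too low.

Does that saddle point carry one number for every method? Look across the levels. With the saddle point and the minima on both sides kept as optimised at B3LYP-D3(BJ)/def2-SVP, the barrier in electronic energy above the complex of the two partners in the gas phase comes to 14.1 kcal/mol at B3LYP-D3(BJ)/def2-SVP, 15.5 kcal/mol at B3LYP/6-31G(d), 16.5 kcal/mol at M06-2X/6-311+G(d,p), 17.2 kcal/mol at ωB97X-D/def2-SVP and 16.9 kcal/mol at ωB97M-V/def2-TZVP. Take the shifts one at a time. Set against B3LYP-D3(BJ)/def2-SVP, B3LYP/6-31G(d)//B3LYP-D3(BJ)/def2-SVP raises the barrier, counted from the complex of the two partners, by 1.4 kcal/mol; both barriers are in electronic energy in the gas phase. Next, set against B3LYP-D3(BJ)/def2-SVP, M06-2X/6-311+G(d,p)//B3LYP-D3(BJ)/def2-SVP raises the barrier, counted from the complex of the two partners, by 2.4 kcal/mol; both barriers are in electronic energy in the gas phase. And for the third comparison, set against B3LYP-D3(BJ)/def2-SVP, ωB97X-D/def2-SVP//B3LYP-D3(BJ)/def2-SVP raises the barrier, counted from the complex of the two partners, by 3.1 kcal/mol; both barriers are in electronic energy in the gas phase.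

Where does the step lead? The path shows a -57.5 kcal/mol reaction energy between the minima at the two ends of the path, in electronic energy at B3LYP-D3(BJ)/def2-SVP in the gas phase. The calculation also gives a -65.8 kcal/mol reaction energy between the minima at the two ends of the path, in electronic energy at ωB97M-V/def2-TZVP//B3LYP-D3(BJ)/def2-SVP in the gas phase. The blind forecast of -42.0 kcal/mol for the reaction energy in electronic energy between the minima at the two ends of the path at ωB97M-V/def2-TZVP//B3LYP-D3(BJ)/def2-SVP in the gas phase turned out 23.8 kcal/mol too high.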